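Bonds to make and break in `O=[N+]([O-])c1cc[c:5](-[c:3]2[n:1][o:2][c:4](=O)[o:9]2)s1>>O=[C:4]=[O:2].O=[N+]([O-])c1cc[c:5]([N:1]=[C:3]=[O:9])s1`: C5-N1 has to form, while C5-C3, N1-O2 and C4-O9 have to break. As drawn, from left to right, this step is a loss of carbon dioxide from a dioxazolone to an isocyanate (the Lossen type).

Left side: one molecule, neutral overall, two rings joined by C5-C3. The dioxazolone is the five-membered ring C3, N1, O2, C4, O9, read in that order around it. C4 sits between O2 and O9 and carries a carbonyl oxygen outside the ring. N1 is bonded to O2, and C3 closes the ring through O9. The other ring is a thiophene, attached at C5, a carbon next to the sulfur. The second carbon next to that sulfur carries a nitro group, drawn with a positive nitrogen and a negative oxygen. The two remaining thiophene carbons bear hydrogen.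

Now the changes. C5-C3 breaks and C5-N1 is the new bond, which takes the thiophene from C3 over to N1: C5 swaps one partner for another and stays in its ring. N1-O2 breaks and C4-O9 breaks, which cuts the five-membered ring at two places and leaves two fragments, with C3, N1 and O9 in one and C4, O2 and the carbonyl oxygen in the other. C3-O9 rises to a double bond, and O2-C4 rises to a double bond. On the right, C4 bears just its two oxygens, each doubly bonded, as carbon dioxide. N1 now bears C5 and C3, and C3 bears N1 and O9 by double bonds, with no link to the thiophene left. The nitro group and the sulfur take part in no bond change as drawn.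

On geometries from B3LYP-D3(BJ)/def2-SVP throughout: electronic energies in the gas phase, with barriers from the reactant at its lowest located minimum. 41.5 kcal/mol at B3LYP-D3(BJ)/def2-SVP, 37.5 kcal/mol at B3LYP-D3(BJ)/def2-TZVP: this step's barrier moves by -4.0 kcal/mol between the two. Eight of ten of the 132 steps of its class computed alike show a move between -4.5 kcal/mol and -3.1 kcal/mol, with a median of -3.9 kcal/mol: this step lies inside that span. The barrier at B3LYP-D3(BJ)/def2-SVP with the class's median added came within 0.8 kcal/mol of the barrier at B3LYP-D3(BJ)/def2-TZVP in eight of ten or more of these steps: allow for as much on a next step of the class. For this step the sum is 37.6 kcal/mol and the barrier at B3LYP-D3(BJ)/def2-TZVP 37.5 kcal/mol: 0.1 kcal/mol apart, within the allowance.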